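A: The problem as set: for `N#C[C@H:1]([OH:6])[CH2:8]O>>N#C[CH2:1][CH:8](O)[OH:6]`, how high is the barrier, and what is the reaction energy? The convention comes next.

The data set of Grambow, Pattanaik and Green reports no path followed down from this saddle point; it checked that the motion of the imaginary mode fits the bonds that change. The saddle point and the energies at B97-D3/def2-mSVP are the set's: enthalpies in the gas phase, each side as the set optimised it. Ours, at B3LYP-D3(BJ)/def2-SVP on the set's geometries, are the bond orders (Wiberg, IAO basis), the IAO charges and any energy named at that level.

B: Read the structures for me.

A: In the reactant C1 carries the cyano group and the hydroxyl oxygen O6, and its neighbour C8 carries a hydroxyl group and H8. In the product the hydroxyl group with O6 sits on C8 and the former H8 sits on C1. So C1-O6 breaks, C8-H8 breaks, C8-O6 forms and C1-H8 forms. The reacting atoms make a ring of four at the saddle point.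

B: What would one expect from the drawing alone?

A: The forecaster reasoned that a saddle point with both groups bridging one carbon-carbon bond would be very costly. It thought that the cyano group and the spectator hydroxyl group would help little. The forecaster pictured a fairly symmetric hydrogen bridge, so C8-H8 should be only partly stretched. It reasoned that C8-O6 should stay long relative to its final length, since the heavier oxygen was expected to arrive late.

B: How high is the climb, then?

A: The calculation finds a barrier of 86.8 kcal/mol above the reactant. On the height: the blind forecast of 68.0 kcal/mol for the barrier came out 18.8 kcal/mol too low.

B: And the two sides?

A: Between them stands a -12.6 kcal/mol reaction energy. The back reaction faces a reverse barrier of 99.4 kcal/mol above the product.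

B: What are the four distances in the ring?

A: The optimised saddle point has 1.56 Å for C1-H8 and 2.17 Å for C8-O6 and 1.74 Å for C8-H8 and 1.95 Å for C1-O6 at the transition state. The forecast of 1.40 Å for C8-H8 came out 0.34 Å too short. For the oxygen contact, the forecast of 1.95 Å for C8-O6 came out 0.22 Å too short.

B: How far has each bond come there?

A: On carbon C8: C8-H8 has made 72% of its change in bond order, and C8-O6 has made 24% of its change in bond order. On carbon C1: C1-O6 has made 66% of its change in bond order, and C1-H8 has made 40% of its change in bond order. The four forming and breaking bonds have made 50% of their change in bond order on average.

In short: a barrier of 86.8 kcal/mol above the reactant at B97-D3/def2-mSVP; a reaction energy of -12.6 kcal/mol at B97-D3/def2-mSVP.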